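What can be trusted before any number arrives? Only the drawing, so begin there: `CC[C@H](ON=C1CCN(C)CC1)[C:2]#[CH:1].COc1ccc([N:7]=[N+:4]=[N-:3])cc1>>CC[C@H](ON=C1CCN(C)CC1)[c:2]1[cH:1][n:7](-c2ccc(OC)cc2)[n:4][n:3]1`. C1 is the terminal carbon of the substrate and carries one hydrogen. C2 carries the stereogenic carbon, which bears an ethyl group and an oxygen. That oxygen is bonded to a nitrogen, and this nitrogen is doubly bonded to a six-membered ring whose ring nitrogen bears a methyl group. In the anisyl azide, N7 carries the aryl ring, with the methoxy group para to N7. N4 is the central nitrogen and N3 the outer one.

In kind, the step is a cycloaddition of an azide to a terminal alkyne that gives the 1,4-triazole.

In the product, C1-N7 and C2-N3 are new bonds. The product also holds a five-membered ring of two carbons and three nitrogens. The substituted carbon meets the outer nitrogen, and the carbon with the hydrogen meets the nitrogen with the aryl ring.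

The drawing leaves everything else open, and the terms need fixing before anything is asked: GFN2-xTB provided the Wiberg bond orders and the charges. The origin of the structures and energies is OrbMol v2, which is a neural network potential. The potential was built to copy ωB97M-V with def2-TZVPD. Energies and geometries both carry a correction from a small network trained on similar steps at the potential's target DFT level.

The groups on C1 and C2 differ, and the groups on N7 and N3 differ too. Are the new contacts equally long at the transition state, or does one stand apart? The optimised structure has a C1-N7 length of 2.15 Å and C2-N3 at 2.13 Å in the transition structure. What scale do those distances need? The product has C1-N7 at 1.35 Å at the product end and a C2-N3 distance of 1.36 Å at the path's product end.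

Distances alone are thin evidence, so what do the bond orders say of the same picture? The calculation assigns a bond order of 0.24 for C1-N7 in the transition structure, beside a bond order of 0.27 for C2-N3.

What of the bonds already present in the reactants? C1-C2 is drawn as a triple bond, and N7-N4 and N4-N3 are drawn as double bonds. For these the computed values are a bond order of 2.59 for C1-C2 at the saddle, a bond order of 1.44 for N7-N4 and a bond order of 2.08 for N4-N3.

Has charge moved between the partners in this picture, and in which direction? The substrate has given up electron density at the saddle point, and the anisyl azide has taken up electron density at the transition state.

Only the energies remain, and a sceptic wants their terms stated. The scale is gas-phase electronic energy, from the complex of both partners.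

How high is the climb to the saddle point? The calculation finds an activation barrier of 23.4 kcal/mol. Just one starting arrangement and conformer of the partners was followed.

And where does the step finish? It closes with a reaction energy of -70.1 kcal/mol from one end of the path to the other.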